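`O=C(C(F)(F)F)[C:8]1=[CH:2][CH2:9]O[CH2:6]1`

Right, the bonds. H9-H6 has to form. H9-C9 has to break. C6-H6 has to break. That is one new bond and two lost ones, and both lost bonds go to hydrogen. The whole change is `O=C(C(F)(F)F)[C:8]1=[CH:2][CH2:9]O[CH2:6]1>>O=C(C(F)(F)F)[c:8]1[cH:2][cH:9]o[cH:6]1.[H][H]`.

I look at the reactant, `O=C([C:8]1=[CH:2][CH2:9]O[CH2:6]1)C(F)(F)F`. The ring has five atoms. Going round it: C8, C2, C9, the oxygen, C6. C8 carries the trifluoroacetyl group. C2-C8 is the one double bond of the ring. C9 and C6 are each bonded to the ring oxygen, and each holds two hydrogens. H9 stands on C9. H6 stands on C6. So the two hydrogens that have to join start on the two carbons on either side of the oxygen.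

As drawn, from left to right, this step is a loss of dihydrogen from a five-membered ring (a 1,4-elimination across the ring).

Now the rest of the ring. In `O=C([c:8]1[cH:2][cH:9]o[cH:6]1)C(F)(F)F`, C9 and C6 hold one hydrogen each. C2 keeps its one hydrogen. C8 keeps the trifluoroacetyl group. The carbonyl and the three fluorines are on neither list of change. Drawn with localised bonds, C9-C2 rises to a double bond, C8-C6 rises to a double bond, and C2-C8 drops to a single bond. The other product is `[H][H]`, made of H9 and H6.

That settles what has to happen. What stays open? Where along the path does the transition state lie? How high is it? Do the bonds change together, or one after the other? I will walk the path from the reactant end and take each question as it comes.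

My terms, then. Energies are given in electronic energy at B3LYP-D3(BJ)/def2-SVP in the gas phase, unless something else is named, and a barrier is counted from the minimum at the reactant end of the path. Bond orders are Wiberg bond orders in the IAO basis.

Now the opening stop on the climb. I look at the gap between H9 and H6, and at what still ties each hydrogen to its carbon. In the calculation, at 28% of the stretch of the path in which the bonds change the electronic energy at B3LYP-D3(BJ)/def2-SVP in the gas phase is 47.8 kcal/mol above the minimum at the reactant end of the path, with H9-H6 at 1.20 Å (bond order 0.25), H9-C9 at 1.43 Å (0.59), C6-H6 at 1.38 Å (0.64).

Next I want the top of the path. Where does it fall within this stretch? The transition state comes at 38% of the stretch of the path in which the bonds change, and judged by how far the bond changes have come, the transition state is central.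

How high is that top? The climb comes out as a 50.8 kcal/mol barrier in electronic energy above the minimum at the reactant end of the path at B3LYP-D3(BJ)/def2-SVP in the gas phase. Beside it stands a 53.8 kcal/mol barrier in electronic energy above the minimum at the reactant end of the path at ωB97M-V/def2-TZVP//B3LYP-D3(BJ)/def2-SVP in the gas phase.

Now the sequence. Three bonds involve hydrogen, and each has its own mark on the path. H9-C9 reaches half of its change at 37% of the stretch of the path in which the bonds change, C6-H6 reaches half of its change at 39% of that stretch, and H9-H6 reaches half of its change at 42% of that stretch. I check the two breaking bonds at the saddle point. At the transition state, H9-C9 and C6-H6 are about equally far along. And the shape of the whole path? The path runs in one stage.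

I move on over the top. Now I look at what is left of the two bonds to carbon, and at the length of the new bond between the hydrogens. Here, at 73% of the stretch of the path in which the bonds change the electronic energy at B3LYP-D3(BJ)/def2-SVP in the gas phase is 35.8 kcal/mol above the minimum at the reactant end of the path, with H9-H6 at 0.78 Å (bond order 0.84), H9-C9 at 1.89 Å (0.10), C6-H6 at 1.85 Å (0.12).

At 73% of that stretch the path is not yet at its end: the energy there lies 24.6 kcal/mol above the minimum at the product end of the path. The calculation gives an 11.2 kcal/mol reaction energy in electronic energy between the minima at the two ends of the path at B3LYP-D3(BJ)/def2-SVP in the gas phase.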